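`CO[C:4]1=[C:3](C=O)[C@H:1]2CC[C@@H:8]1[C:9]2=[O:2]>>CO[C:4]1=[CH:8]CC[CH:1]=[C:3]1C=O.[C-:9]#[O+:2]`

`CO[C:4]1=[C:3](c2ccncc2)[C@H:1]2CC[C@@H:8]1[C:9]2=[O:2]>>CO[C:4]1=[CH:8]CC[CH:1]=[C:3]1c1ccncc1.[C-:9]#[O+:2]`

One class holds both reactions shown: taken from left to right as drawn, either one is a cheletropic loss of carbon monoxide from a cyclic ketone to a diene.

The two reactants differ at C3 alone: the formyl member has a formyl group there, the 4-pyridyl member a 4-pyridyl group, bound through the ring carbon para to the nitrogen. On the left-hand side of each reaction stands one molecule, a bridged bicyclic ketone. Its six-membered carbocycle contains C1, C3, C4, C8 and two methylene groups; C3 and C4 are doubly bonded, C4 carries a methoxy group, and the carbonyl carbon C9 spans C1 and C8 as a one-atom bridge. On the right-hand side stand two molecules: carbon monoxide, made up of C9 and O2, and a six-membered ring with two carbon-carbon double bonds. In both reactions C1-C9 and C8-C9 break, and the bridge is gone. C1-C3 rises to a double bond, C4-C8 rises to a double bond, and C3-C4 drops to a single bond, so the diene runs through C1, C3, C4 and C8. C9-O2, a double bond in the ketone, is the triple bond of carbon monoxide. The changed group stands on C3 on both sides. C3 is itself an atom whose bonds change, through C1-C3 and C3-C4, and it is next to C1, one of the two atoms whose bonds to C9 break. On the right-hand side the group sits on an inner carbon of the diene, beside C4.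

The same structures, those optimised in the gas phase, are used in both media; right-hand side less left-hand side, taken between the separate, relaxed molecules of the two sides: that is either member's reaction energy; two reaction energies within 1.0 kcal/mol of each other are too close to call; otherwise the more negative one is named as the lower; what is compared throughout is the electronic reaction energy at B3LYP-D3(BJ)/def2-SVP. For the reaction energy in the gas phase the calculation returns 12.8 kcal/mol for the formyl member and 12.4 kcal/mol for the 4-pyridyl member; neither is named as the lower, since 0.4 kcal/mol is too close to call. The formyl member has a reaction energy of 13.9 kcal/mol in a conductor-like polarizable continuum model of acetonitrile, the 4-pyridyl member one of 15.4 kcal/mol: a difference of 1.5 kcal/mol, and the formyl member lies lower. On paper, the 4-pyridyl member's reaction forwards and the formyl member's backwards add up to an exchange, whose energy is the 4-pyridyl member's reaction energy less the formyl member's. As the medium changes, the formyl member's reaction energy shifts by +1.1 kcal/mol, the 4-pyridyl member's by +3.0 kcal/mol; the difference was -0.4 kcal/mol and becomes +1.5 kcal/mol: a change of 1.9 kcal/mol. From 264 reactions of this class 320 pairs were formed and counted: the median sizes are 2.3 kcal/mol for the shift of a reaction energy and 0.4 kcal/mol for the change of a difference; in eight pairs out of ten the change stays at 0.9 kcal/mol or less; ranking is possible in the gas phase for 192 pairs: in the conductor-like model of acetonitrile the ranking comes out the same in 175, opposite in none, too close to call in 17; the pairs counted for the class include this pair. For a pair of the class that was not counted, take the difference in the conductor-like model of acetonitrile to be its value in the gas phase: within 0.9 kcal/mol of that value eight times out of ten; in 175 of the 192 ranked pairs the lower member stays the same; a difference changes by 0.4 kcal/mol in the median, a reaction energy on its own shifts by 2.3 kcal/mol: at least twice as much; the accuracy of the continuum model is not what these counts test. This pair: a change of 1.9 kcal/mol in the difference, outside the 0.9 kcal/mol that covers eight pairs in ten; no ranking can be given in the gas phase; in the conductor-like model of acetonitrile the formyl member is the lower.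

How often such an estimate holds was counted on some computed cases of the class; for further cases it may hold less often.

The gas-phase reaction energies are better taken from ωB97M-V/def2-TZVP, which on the same geometries gives +7.5 kcal/mol for the formyl member and +7.4 kcal/mol for the 4-pyridyl member.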